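What is the barrier of the step `N=[C:5](N)[NH2:8].[H]/[N:2]=[CH:6]/C(C)(C)C>>[H]/N=[C:5](\N)[NH:2][CH:6](C(C)(C)C)[NH2:8]`, where does it stand in its class, and what is to be allowed for on a next step of that class? The left-hand molecule, `N=[C:5](N)[NH2:8]`, is guanidine: its central carbon C5 bears an imino group and two amino groups, and one of these amino groups is N8 with its two hydrogens. All three neighbours of C5 are nitrogens. The right-hand molecule, `[H]/[N:2]=[CH:6]/C(C)(C)C`, is an imine: C6 bears one hydrogen and a tert-butyl group and is double-bonded to N2, which carries one hydrogen. The neighbours of C6 are N2, that hydrogen and the quaternary carbon of the tert-butyl group. The four reacting atoms are C5, N8, C6 and N2. What is called its class here: steps of two public data sets, computed anew, whose bonds form, break and change in order between the same elements and in the same pattern as this one's.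

The amino nitrogen N8 changes carbons in this step: C5-N8 breaks and C6-N8 forms. In the same step N2-C5 forms, and C6-N2 drops to a single bond. Two bonds form and one breaks, and the bond list holds no bond to hydrogen: N8 keeps its two hydrogens, N2 its one and C6 its one. At the saddle point the reacting atoms form a ring of four atoms, in the sequence C5, N8, C6, N2. The new bonds in the product `[H]/N=[C:5](\N)[NH:2][CH:6]([NH2:8])C(C)(C)C` are C6-N8 and N2-C5. C6 now bears N2, the amino group N8, a hydrogen and the tert-butyl group, all by single bonds. C5 bears the imino group, the remaining amino group and N2, which now links C5 to C6.

Counted from the separated molecules: electronic energies, gas phase, geometries from B3LYP-D3(BJ)/def2-SVP throughout. This step's barrier is 46.7 kcal/mol at M06-2X/def2-TZVP and 46.1 kcal/mol at ωB97M-V/def2-TZVP: it moves by -0.6 kcal/mol. The class's own record, 106 steps computed alike: a median move of -0.8 kcal/mol, eight of ten from -1.7 kcal/mol to 0.0 kcal/mol: this step lies inside that span. A next step of this class computed alike: its barrier at M06-2X/def2-TZVP plus the class's median, give or take 0.9 kcal/mol, is what to expect at ωB97M-V/def2-TZVP: it held in eight of ten or more of these steps. For this step too the sum came within the allowance: 45.9 kcal/mol, 0.2 kcal/mol from its barrier at ωB97M-V/def2-TZVP; taken as it is, the barrier at M06-2X/def2-TZVP misses that at ωB97M-V/def2-TZVP by 0.6 kcal/mol; this step is one of the 106 steps counted.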